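The forecaster thought of a ring at first sight of the structures.

Those structures make up one reaction: `CS[C:9](=[S:7])[O:1][C@H:3](C=O)[CH2:5]C(F)(F)F>>CS[C:9]([SH:7])=[O:1].O=C/[CH:3]=[CH:5]\C(F)(F)F`

As drawn, from left to right, this step is a Chugaev elimination.

What does the drawing itself say? In the starting molecule C3 carries the aldehyde group and is joined to O1 and to C5. O1 links on to C9, which holds S7 as a double-bonded sulfur and also carries a methylthio group. C5 bears the trifluoromethyl group and H5. Read off the two sides, H5-S7 forms, while H5-C5 and C3-O1 break. C5-C3 rises to a double bond, O1-C9 rises to a double bond, and C9-S7 drops to a single bond. Two molecules leave the step: one holds C9 with O1, S7 and H5, and the other holds the new double bond between C3 and C5.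

What might one work out from the structures alone? The forecaster pictured one motion, with S7 reaching over to H5 and C3-O1 stretching toward cleavage. It reasoned that the barrier would depend on how well the hydrogen transfer and the carbon-oxygen cleavage could be synchronized. The forecaster reasoned that the aldehyde on C3 would resist positive charge. That group should hold back the cleavage and should push the barrier upward. The trifluoromethyl group on C5 was thought to make H5 more acidic and its transfer easier. The forecaster argued that conjugation of the new alkene with the aldehyde would offset part of the penalty. It concluded that the barrier would end up nudged upward by the aldehyde. For the saddle point the forecaster expected a balanced structure, with H5 roughly midway between C5 and S7. It expected H5-C5 and C3-O1 to be partially broken to comparable degrees, and that would make the transition state central. The forecaster guessed a length for each of these two bonds.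

How high is the barrier? What follows is electronic energy at ωB97M-V/def2-TZVP on geometries from B3LYP-D3(BJ)/def2-SVP in the gas phase, with each barrier counted from the reactant at its lowest located minimum, wherever nothing else is named. Level after level on the same structures (the saddle point and the minima on both sides, from B3LYP-D3(BJ)/def2-SVP), the barrier in electronic energy above the reactant at its lowest located minimum in the gas phase reads 40.6 kcal/mol at B3LYP-D3(BJ)/def2-SVP, 50.8 kcal/mol at M06-2X/6-31G(d), 41.3 kcal/mol at PBE0-D3(BJ)/def2-TZVP, 47.5 kcal/mol at ωB97X-D/def2-SVP and 47.0 kcal/mol at ωB97M-V/def2-TZVP. The blind forecast of 34.0 kcal/mol for the barrier in electronic energy above the reactant at its lowest located minimum at ωB97M-V/def2-TZVP//B3LYP-D3(BJ)/def2-SVP in the gas phase lies 13.0 kcal/mol under the calculated value.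

Does a continuum medium shift that climb? At B3LYP-D3(BJ)/def2-SVP, in electronic energy, the SMD (solvation model based on density) continuum model of acetonitrile in place of the gas phase lowers the barrier, counted from the reactant at its lowest located minimum, by 1.1 kcal/mol. At B3LYP-D3(BJ)/def2-SVP, in electronic energy, the SMD (solvation model based on density) continuum model of toluene in place of the gas phase moves the barrier, counted from the reactant at its lowest located minimum, by 0.6 kcal/mol: the two values count as about the same.

And what separates the two ends of the step? The step comes with a 15.6 kcal/mol reaction energy at ωB97M-V/def2-TZVP//B3LYP-D3(BJ)/def2-SVP in the gas phase, in electronic energy, between the separate, relaxed molecules of the two sides.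

What kind of path leads over the barrier? The path has a single stage, and the saddle point has a single imaginary frequency of 623i cm-1. The reacting atoms form a ring of six atoms there. Which motions make up that mode? H5-S7 makes up 49% of the stretching of the three forming and breaking bonds in the imaginary mode, H5-C5 makes up 42% of the stretching of the three forming and breaking bonds in the imaginary mode, and C3-O1 makes up 9% of the stretching of the three forming and breaking bonds in the imaginary mode.

How long are the changing bonds at the saddle point? The bond from C5 to its hydrogen comes up for inspection now, with an H5-C5 distance of 1.10 Å at the reactant end of the path and an H5-C5 distance of 1.27 Å at the transition state. The forecast of 1.38 Å for H5-C5 is 0.11 Å longer than the calculated value.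

The other breaking bond runs from the carbon bearing the aldehyde to the oxygen, and the optimised structures give a C3-O1 distance of 1.43 Å at the reactant end of the path and a C3-O1 distance of 2.02 Å at the transition state. The forecast of 2.00 Å for C3-O1 is 0.02 Å shorter than the calculated value and counts as a hit.

The forming bond to sulfur then shows an H5-S7 distance of 1.75 Å and an H5-S7 distance of 1.35 Å at the product end of the path. At the saddle point H5 thus lies nearer to C5 than the forecaster expected in placing it roughly midway.

Where does the charge sit on the two heteroatoms of the ring? Bond orders are Wiberg bond orders in the IAO basis and charges are IAO charges, at B3LYP-D3(BJ)/def2-SVP. The departing oxygen carries -0.31 e on O1 at the reactant end of the path and then -0.41 e on O1 at the transition state. The sulfur atom that receives the hydrogen carries -0.17 e on S7 at the reactant end of the path and then -0.12 e on S7 at the transition state.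

How far has each bond come at the saddle point? The three bonds drawn as forming or breaking stand at an H5-C5 bond order of 0.55, a C3-O1 bond order of 0.33 and an H5-S7 bond order of 0.36. Around the ring the structure also has a C5-C3 bond order of 1.29, an O1-C9 bond order of 1.48 and a C9-S7 bond order of 1.28. C3-O1 stands at 63% of its change in bond order, and H5-C5 stands at 41% of its change in bond order. H5-S7 stands at 37% of its change in bond order. At the transition state, H5-C5 is less advanced than C3-O1. The gap between them is wider than the forecaster expected in guessing comparable degrees of breaking. The three forming and breaking bonds have made 47% of their change in bond order on average at the transition state, and the calculation assigns a synchronicity of 0.83 at the transition state.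

What, then, is the look of this transition state? The blind forecast that the transition state would be central holds: this is a central transition state.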